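What sits at the reacting atoms? The ketone `CC(C)[C:3](=[O:4])C1CC1` carries an isopropyl group and a cyclopropyl group on its carbonyl carbon C3, and O4 is doubly bonded to C3. The other molecule, `[BH3-:6][NH3+:7]`, has three hydrogens on boron and three on nitrogen, with a formal negative charge on B6 and a formal positive charge on N7. H6 is one of the hydrogens on B6, and H7 is one of those on N7.

The reaction as drawn is `[BH3-:6][NH3+:7].CC(C)[C:3](C1CC1)=[O:4]>>[BH2:6][NH2:7].CC(C)[C@@H:3](C1CC1)[OH:4]`.

As drawn, from left to right, this step is a transfer of two hydrogens from an amine borane to a carbonyl group.

Which bonds change? H7-O4 and H6-C3 form, H7-N7 and B6-H6 break, and C3-O4 drops to a single bond.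

What would one expect from these structures? The forecaster reasoned that both groups on C3 would push electron density toward the carbonyl and would leave C3 less electrophilic. It reasoned that the cyclopropyl ring would stabilize the ketone through conjugation and would raise the price of pyramidalizing C3. The forecaster expected a barrier above that of an unhindered carbonyl.

The forecaster reasoned that turning the carbonyl into an alcohol would release energy. It reasoned that taking two hydrogens from the amine borane would cost some energy. The forecaster expected a net release of energy. It thought the lost cyclopropyl conjugation would trim this slightly.

How high is the barrier? For the numbers, the level is ωB97M-V/def2-TZVP//B3LYP-D3(BJ)/def2-SVP in the gas phase and the energies are given in electronic energy, unless something else is named; a barrier is counted from the separated molecules. The calculation finds a barrier of 7.0 kcal/mol in electronic energy above the separated molecules at ωB97M-V/def2-TZVP//B3LYP-D3(BJ)/def2-SVP in the gas phase. The blind forecast of 27.0 kcal/mol for the barrier in electronic energy above the separated molecules at ωB97M-V/def2-TZVP//B3LYP-D3(BJ)/def2-SVP in the gas phase came out 20.0 kcal/mol too high.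

What does the kind of energy do to this figure? Zero-point energy is the vibrational energy that every molecule keeps even in its lowest quantum state. With that term included, the step has a barrier of 6.1 kcal/mol in electronic energy with zero-point energy above the separated molecules at ωB97M-V/def2-TZVP//B3LYP-D3(BJ)/def2-SVP in the gas phase. Enthalpy comes next, with a barrier of 5.0 kcal/mol in enthalpy above the separated molecules at ωB97M-V/def2-TZVP//B3LYP-D3(BJ)/def2-SVP in the gas phase. Free energy then appears as a barrier of 18.1 kcal/mol in free energy (harmonic, 1 atm) above the separated molecules at ωB97M-V/def2-TZVP//B3LYP-D3(BJ)/def2-SVP in the gas phase. The treatment of low modes gives a barrier of 18.2 kcal/mol in free energy (low modes after Grimme, 1 atm) above the separated molecules at ωB97M-V/def2-TZVP//B3LYP-D3(BJ)/def2-SVP in the gas phase. The standard state comes at the end of this line, with a barrier of 16.2 kcal/mol in free energy (harmonic, 1 M) above the separated molecules at ωB97M-V/def2-TZVP//B3LYP-D3(BJ)/def2-SVP in the gas phase and, beside it, a barrier of 16.3 kcal/mol in free energy (low modes after Grimme, 1 M) above the separated molecules at ωB97M-V/def2-TZVP//B3LYP-D3(BJ)/def2-SVP in the gas phase.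

Where does the count begin? So far it has started from the separated molecules. The other start is the complex of the two partners, the minimum at the reactant end of the path. From that complex the step has a barrier of 17.2 kcal/mol in electronic energy above the complex of the two partners at ωB97M-V/def2-TZVP//B3LYP-D3(BJ)/def2-SVP in the gas phase. The same start in free energy carries a barrier of 17.6 kcal/mol in free energy (harmonic, 1 M) above the complex of the two partners at ωB97M-V/def2-TZVP//B3LYP-D3(BJ)/def2-SVP in the gas phase.

Where does the step lead? The step shows a reaction energy of -10.0 kcal/mol in electronic energy between the minima at the two ends of the path at ωB97M-V/def2-TZVP//B3LYP-D3(BJ)/def2-SVP in the gas phase. Its path also carries a reaction energy of -7.9 kcal/mol in electronic energy between the minima at the two ends of the path at B3LYP-D3(BJ)/def2-SVP in the gas phase. The two sides show a reaction energy of -16.1 kcal/mol in electronic energy between the separate, relaxed molecules of the two sides at ωB97M-V/def2-TZVP//B3LYP-D3(BJ)/def2-SVP in the gas phase. The blind forecast of -11.0 kcal/mol for the reaction energy in electronic energy between the separate, relaxed molecules of the two sides at ωB97M-V/def2-TZVP//B3LYP-D3(BJ)/def2-SVP in the gas phase came out 5.1 kcal/mol too high.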